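The bonds to break and to remake stand in the drawn reaction, `C[C:3]1=[C:7](c2cccc(F)c2)[N:9](C)[C:4](=[O:5])[C:8]1=O>>C[C:3](/[C:7](c1cccc(F)c1)=[N:9]/C)=[C:8]=O.[C-:4]#[O+:5]`: N9-C4 and C4-C8 break, and no bond forms between atoms that were apart. The step drawn here, read from left to right, is a loss of carbon monoxide from a pyrrole-2,3-dione to an imidoylketene. The reactant is a five-membered ring of C3, C7, N9, C4 and C8. C3 carries a methyl group and is double-bonded to C7, which carries a phenyl ring with fluorine at the meta position. N9 carries the second methyl group and is joined to C7 and to C4. C4 and C8 are neighbouring carbonyl carbons of the ring: C4 holds O5 and stands between N9 and C8, while C8 holds its own carbonyl oxygen, which has no label, and stands between C4 and C3. Both bonds that break end at C4, so C4 leaves the ring with O5 and nothing else. It departs as carbon monoxide, `[C-:4]#[O+:5]`, drawn with a triple bond between C4 and O5, a formal minus on C4 and a formal plus on O5. The other product, `C/[N:9]=[C:7](/[C:3](C)=[C:8]=O)c1cccc(F)c1`, is an open chain. N9-C7 rises to a double bond: C7 is now an imine carbon bearing the fluorophenyl ring, and N9 an imine nitrogen bearing its methyl group. C8-C3 rises to a double bond, and C8 keeps its oxygen, so C3, C8 and that oxygen form the ketene unit, with the methyl group on C3. C3-C7 drops to a single bond, the one link between the ketene end and the imine end. The geometries come from B3LYP-D3(BJ)/def2-SVP; the barriers, electronic energies in the gas phase, count from the reactant at its lowest located minimum. The barrier of this step: 47.8 kcal/mol at M06-2X/def2-TZVP; 47.6 kcal/mol at ωB97M-V/def2-TZVP; the move, -0.2 kcal/mol. Over 176 steps of the class, computed alike, that change has a median of +0.1 kcal/mol; its middle eight tenths run from -0.3 kcal/mol to +0.5 kcal/mol: this step lies inside that span. The class's median move, +0.1 kcal/mol, is small: what counts on a next step of this class computed alike is the allowance: the barrier at M06-2X/def2-TZVP with the median added came within 0.4 kcal/mol of the barrier at ωB97M-V/def2-TZVP in eight of ten or more of these steps. On this step itself 47.8 kcal/mol with the median added gives 47.9 kcal/mol, 0.3 kcal/mol from the 47.6 kcal/mol at ωB97M-V/def2-TZVP: within that allowance; taken as it is, the barrier at M06-2X/def2-TZVP misses that at ωB97M-V/def2-TZVP by 0.2 kcal/mol; this step is itself among the 176 steps counted.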